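Before any bond has started to change, the reactant end of the path holds two molecules: `C[N:1]=[N+:2]=[N-:5]` and `FC(F)(F)OC[C:6]#[CH:7]`. The azide is a chain of three nitrogens, N1, N2 and N5, with a methyl group on N1, drawn with a plus on N2 and a minus on N5. The alkyne has its triple bond between C6 and C7. C7 carries a hydrogen; C6 carries a methylene group, and that methylene is joined to the oxygen of a trifluoromethoxy group.

As drawn, the whole step is `C[N:1]=[N+:2]=[N-:5].FC(F)(F)OC[C:6]#[CH:7]>>C[n:1]1[n:2][n:5][c:6](COC(F)(F)F)[cH:7]1`. As drawn, from left to right, this step is a 1,3-dipolar cycloaddition of an azide to an alkyne.

Two bonds form: N1-C7 and N5-C6. The drawn product, `C[n:1]1[cH:7][c:6](COC(F)(F)F)[n:5][n:2]1`, is a ring of five atoms, three nitrogens and two carbons. Going round the ring one meets N1, N2, N5, C6, C7 and then N1 again. The methyl group stays on N1, the hydrogen on C7 and the side chain on C6, so C7 stands between the two ring atoms that carry groups. The plus and the minus of the azide are gone from the drawing, and the side chain with its three fluorines takes part in neither new bond.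

Someone planning this reaction wants two things from the calculation: the height of the climb and the place of its top on the path. For the numbers that follow, the level is B3LYP-D3(BJ)/def2-SVP in the gas phase, the energies are given in electronic energy and a barrier is counted from the complex of the two partners, unless something else is named. The bond orders are of Wiberg's kind, in the IAO basis and the charges are IAO charges.

The gaps to watch are N1-C7 and N5-C6. Once 25% of the stretch of the path in which the bonds change lies behind, the electronic energy at B3LYP-D3(BJ)/def2-SVP in the gas phase has come to 16.0 kcal/mol above the complex of the two partners; N1-C7 measures 2.21 Å (bond order 0.23), N5-C6 measures 2.31 Å (0.21).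

Where on the path does the transition state lie? The transition state is reached at 30% of the stretch of the path in which the bonds change.

How high is it? The climb comes out as a 16.3 kcal/mol barrier above the complex of the two partners, in electronic energy at B3LYP-D3(BJ)/def2-SVP in the gas phase. Beside it stands a 20.5 kcal/mol barrier above the complex of the two partners, in electronic energy at ωB97M-V/def2-TZVP//B3LYP-D3(BJ)/def2-SVP in the gas phase.

How far have the bond changes come at the transition state? Judged by how far the bond changes have come at the transition state, 21% on average (under 40% early, over 60% late), the transition state is early; the per cent of the stretch says where it lies on the way, which is another measure. Along the path the bonds change in one stage.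

The atoms to look at next are N1 and C7, and N5 and C6. Once 97% of the stretch of the path in which the bonds change lies behind, the electronic energy at B3LYP-D3(BJ)/def2-SVP in the gas phase has come to 53.3 kcal/mol below the complex of the two partners; N1-C7 measures 1.44 Å (bond order 1.18), N5-C6 measures 1.44 Å (1.23).

The path goes on beyond the point at 97% of that stretch: the energy there is still 20.0 kcal/mol above the minimum at the product end of the path. For the whole step, the calculation gives a reaction energy that comes to -73.3 kcal/mol between the minima at the two ends of the path, in electronic energy at B3LYP-D3(BJ)/def2-SVP in the gas phase.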